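The question is how high the barrier of the step `[CH:2]#[N+:5][CH2-:9].C/[CH:4]=[CH:6]/C1CCC1>>C[C@@H:4]1[CH2:9][N:5]=[CH:2][C@H:6]1C1CCC1` lies and what its transition state looks like, first from the structures alone and then from the calculation.

On seeing the structures, the forecaster thought of a bent dipole with a carbanion-like end at C9 and a nitrilium carbon at C2. As drawn, from left to right, this step is a 1,3-dipolar cycloaddition of a nitrile ylide to an alkene. Partner A is `[CH:2]#[N+:5][CH2-:9]`, which bears C2, N5 and C9, and partner B is `C/[CH:4]=[CH:6]/C1CCC1`, which bears C4 and C6. As drawn, C4 carries a methyl group and C6 carries a cyclobutyl group, and the two atoms are joined by the carbon-carbon double bond. Two bonds form, C2-C6 and C9-C4. The product is a cyclic imine with a five-membered ring, and its methyl and cyclobutyl groups stand on neighbouring ring carbons.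

The forecaster reasoned that the ylide would be strongly nucleophilic, with its highest occupied orbital concentrated on C9, a placement that is probably mistaken, since in a bent nitrile ylide this orbital is usually largest on the nitrile carbon, C2. Following its own premise, the forecaster thought that the main interaction would be donation from C9 into the antibonding pi orbital of the alkene. The methyl and cyclobutyl groups were thought to be weak donors. The forecaster argued that such groups would raise the acceptor orbital of the alkene, and that the pairing would be less favourable than with an unactivated or electron-poor alkene. It concluded that the step should have a real barrier, one above that of addition to a bare ethylene unit.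

The forecaster expected the two forming bonds to differ at the saddle point. C9-C4 should be the shorter one, since C9 would attack the methyl-bearing carbon. C2-C6 should be the longer one, since it would join C2 to the carbon with the cyclobutyl group. The forecaster expected an early transition state because the dipole should be highly reactive. Such a saddle point would have both forming bonds long and the alkene double bond only slightly stretched.

Now the computed saddle point. The structure located for this step has a single imaginary frequency of 407i cm-1. On the cyclobutyl side the optimised transition state has C2-C6 at 2.42 Å at the transition state, and the forecast of 2.55 Å for C2-C6 turned out 0.13 Å too long, which counts as a hit. On the methyl side the structure has C9-C4 at 2.44 Å. The forecast of 2.25 Å for C9-C4 turned out 0.19 Å too short. The finished ring has C2-C6 at 1.52 Å at the product end of the path and C9-C4 at 1.55 Å.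

Bond orders are Wiberg bond orders in the IAO basis and charges are IAO charges, at B3LYP-D3(BJ)/def2-SVP. Along the path the bonds change in one stage. In the imaginary mode itself, C2-C6 makes up 45% of the stretching of the two forming bonds in the imaginary mode, and C9-C4 makes up 55% of the stretching of the two forming bonds in the imaginary mode. At the saddle point the forming bonds have a C2-C6 bond order of 0.25 at the transition state and a C9-C4 bond order of 0.26. Among the bonds already present in the partners, the structure has a C6-C4 bond order of 1.64 and an N5-C9 bond order of 1.44. Measured against the whole path, the two forming bonds have made 25% of their change in bond order on average. The blind forecast that the transition state would be early holds: this is an early transition state.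

Now the energies. Unless something else is named, an energy here is an electronic energy at ωB97M-V/def2-TZVP on geometries from B3LYP-D3(BJ)/def2-SVP in the gas phase and a barrier is counted from the separated molecules. Between the two ends of the step the calculation gives a reaction energy of -75.2 kcal/mol at ωB97M-V/def2-TZVP//B3LYP-D3(BJ)/def2-SVP in the gas phase, in electronic energy, between the separate, relaxed molecules of the two sides. The climb divides into what distorting the partners costs and what their contact returns: the 12.3 kcal/mol of electronic energy to distort partner A, the 5.9 kcal/mol of electronic energy to distort partner B and the electronic interaction energy of -11.7 kcal/mol between them add up to the barrier of 6.5 kcal/mol in electronic energy above the separated molecules at B3LYP-D3(BJ)/def2-SVP in the gas phase. The height asked about in the question comes out as a barrier of 9.2 kcal/mol at ωB97M-V/def2-TZVP//B3LYP-D3(BJ)/def2-SVP in the gas phase, in electronic energy, above the separated molecules. The blind forecast of 10.0 kcal/mol for the barrier in electronic energy above the separated molecules at ωB97M-V/def2-TZVP//B3LYP-D3(BJ)/def2-SVP in the gas phase turned out 0.8 kcal/mol too high, which counts as a hit.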